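Notes to self on `[C-:4]#[O+:9].O=[C:3]=[N:5][CH3:8]>>O=[C:3]([N:5]=[C:4]=[O:9])[CH3:8]`. What sits where, read straight off the drawings. The one reactant is carbon monoxide, `[C-:4]#[O+:9]`, drawn with a formal negative charge on C4 and a formal positive charge on O9. The other is methyl isocyanate, `O=[C:3]=[N:5][CH3:8]`: N5 carries the methyl carbon C8 and is double-bonded to C3, and C3 has a double bond to its own oxygen. The product `O=[C:3]([N:5]=[C:4]=[O:9])[CH3:8]` is one molecule. In it C3 bears the methyl group and an oxygen, while N5 sits between C3 and C4.

Bookkeeping of the bonds. N5-C4 forms. C8-C3 forms. C8-N5 breaks. The methyl group therefore changes its neighbour from N5 to C3, and N5 takes up C4 in its place.

What would one guess from the drawings alone? The forecaster pictured the methyl group bridging N5 and C3 while C4 leaned onto N5. The forecaster reasoned that a methyl carbon has no lone pair to support such a bridge, so that this part should be costly. It reasoned that the lone pair on N5 would be partly tied up in the cumulene, and that carbon monoxide should be a reluctant nucleophile toward a neutral nitrogen. The barrier was therefore expected to be high. The forecaster thought the attachment of C4 to N5 could develop early and would supply the electron shift that loosens the methyl group. It expected N5-C4 to be near a single-bond length and further along, with C8-C3 still long.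

The energies are electronic energies at B3LYP-D3/TZVP in the gas phase, each side as the set optimised it, each molecule on its own: the energies and the saddle point come from the RGD1 data set, which assigned the saddle point to this reaction with a trained classifier and reports no path followed from it at a DFT level. Ours are the bond orders (Wiberg, IAO basis) and the IAO charges, at B3LYP-D3(BJ)/def2-SVP on the set's geometries.

Now the geometry of the saddle point, where the calculation gives 1.88 Å for N5-C4 and 1.75 Å for C8-C3 and 2.05 Å for C8-N5 at the transition state. On the nitrogen-carbon distance: the forecast of 1.65 Å for N5-C4 came out 0.23 Å too short. On the methyl-to-carbonyl distance: the forecast of 2.05 Å for C8-C3 came out 0.30 Å too long.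

How far has each bond come? In shares of the change: N5-C4 has made 28% of its change in bond order, and C8-C3 has made 56% of its change in bond order. For the breaking bond, C8-N5 has made 70% of its change in bond order. On the two forming bonds: the blind forecast that N5-C4 would be further along than C8-C3 at the transition state does not hold: at the transition state, N5-C4 is less advanced than C8-C3. Worth noting next to the shares: the bond order of N5-C4 at the transition state, 0.53, and that of C8-C3, 0.55, are about the same. On where the saddle point lies between the two sides: the three forming and breaking bonds have made 51% of their change in bond order on average at the transition state, and the saddle point is central.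

Where does the charge sit on the migrating carbon and its two neighbours? The calculation gives a charge of -0.36 e on C8 at the transition state, a charge of -0.30 e on N5 and a charge of 0.46 e on C3.

Then the energies. The calculation gives a barrier above the separate reactants that comes to 63.9 kcal/mol. On the height: the blind forecast of 58.0 kcal/mol for the barrier came out 5.9 kcal/mol too low. Comparing the two sides, the calculation gives a -18.6 kcal/mol reaction energy. For the way back it gives an 82.6 kcal/mol reverse barrier above the product.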